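Where on its path does the saddle point of `C[C:9](C)=[C:6]=O.CC(C)OC[C:4]#[CH:1]>>CC(C)OC[C:4]1=[CH:1][C:6](=O)[C:9]1(C)C` lie, and does this step go with its class?

Start with what the drawing gives you at the four reacting atoms. C9 carries two methyl groups and no hydrogen. Its neighbour C6 is the middle carbon of the ketene: it is double-bonded to C9 on one side and to the oxygen on the other, and it bears nothing else. In the alkyne, C1 is the terminal carbon and carries one hydrogen. C4, at the other end of the triple bond, bears a methylene group. That methylene group leads to the ether oxygen, and the oxygen carries an isopropyl group.

The step drawn here, read from left to right, is a [2+2] cycloaddition of a ketene with an alkyne to a cyclobutenone.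

Now take the changes one bond at a time, reading from the ketene `C[C:9](C)=[C:6]=O` and the alkyne `[CH:1]#[C:4]COC(C)C` to the product `CC(C)OC[C:4]1=[CH:1][C:6](=O)[C:9]1(C)C`. Two bonds form: C9-C4 and C6-C1. Carbon C9, with its two methyl groups, is thus joined to C4, the carbon with the side chain, and C6 is joined to C1, the carbon with the hydrogen. C9-C6 drops to a single bond. C1-C4 drops to a double bond.

Walk around the product and you meet a four-membered ring made of C4, C1, C6 and C9. C6 keeps its oxygen as a ring carbonyl group. C9 now holds four carbon neighbours: its two methyl groups, C6 and C4. C1 keeps its hydrogen, and C4 keeps the methylene group with the ether oxygen and the isopropyl group. Every atom of the two reactants is found in the product, and nothing leaves.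

These four bonds are what the path has to change between its two ends. To place the saddle point, the calculation followed the path from that point down to both ends, and each of the four bonds can be read along the way.

At B3LYP-D3(BJ)/def2-SVP in the gas phase: electronic energies, counted from the complex of the two partners; a bond's progress is the share made of its change in Wiberg bond order between the path's two ends. The barrier comes to 25.0 kcal/mol, the reaction energy to -41.3 kcal/mol. The saddle point has C9-C4 at 2.82 Å (bond order 0.14) and C6-C1 at 1.75 Å (bond order 0.55). 34%: so far, on the mean, the two forming bonds have come at the saddle point; over 39 steps of the class, computed alike, the median is 42%, and the middle eight tenths run from 29% to 46%: this step lies inside that span. These steps split at their median reaction energy, -40.0 kcal/mol: the more downhill half has its saddle points at a median of 36%, the other half at 45%: in this class the bonds have come less far at the saddle points of the more downhill steps; this step is of the more downhill half. Three classes computed alike, in the order of their median reaction energies, each with that median and with the median of how far the bonds have come at its saddle points: this step's own class, 39 steps: -40.0 kcal/mol, 42%; 153 steps of the kind a hetero-Diels-Alder reaction of a heterodiene with an alkene: -28.7 kcal/mol, 36%; 134 steps of the kind a Nazarov cyclisation: -5.8 kcal/mol, 40%. Of every 100 steps of this step's class 0 have the bond in C9-C4's place further along at the saddle point, 97 the one in C6-C1's place, and in 3 the two are level or no call can be made; in this step C6-C1 is the further along. On a next step of this step's class allow for 13 points to either side of the class's median: eight of ten or more of its steps lie within that; less far the more downhill that next step is.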